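`[CH2:5]=[N+:7]=[N-:3].C[C:8]([N+](=O)[O-])=[CH2:9]`

Let us begin with what the board shows. Diazomethane, `[CH2:5]=[N+:7]=[N-:3]`, adds across an alkene that has a methyl and one further group on C8, while C9 is a bare methylene end. In one member that further group is nitro, in `[CH2:9]=[C:8](C)[N+](=O)[O-]`, and in the other it is trimethylsilyl, in `[CH2:9]=[C:8](C)[Si](C)(C)C`. The one change sits directly on C8, an atom that gains a bond, and next door to C9. Two bonds form: C5-C8 and N3-C9. The drawn product of the nitro member, `C[C:8]1([N+](=O)[O-])[CH2:5][N:7]=[N:3][CH2:9]1`, has a ring of five atoms, namely C8, C5, N7, N3 and C9, and C8 keeps both of its groups.

The forecaster reasoned from these structures that diazomethane would feed its highest filled orbital into the empty orbital of the alkene. The nitro group should lower that empty orbital strongly. The trimethylsilyl group should do little to that orbital, and its alkene would behave like an ordinary dialkyl-substituted alkene. The forecaster concluded that the nitro member would have the lower barrier, and it guessed a figure for the gap.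

What follows is electronic energy at ωB97M-V/def2-TZVP on geometries from B3LYP-D3(BJ)/def2-SVP in the gas phase wherever nothing else is named, with each barrier counted from the separated molecules. On the ordering of the two members, the blind forecast that the nitro member would have the lower barrier holds: the barrier in electronic energy above the separated molecules at ωB97M-V/def2-TZVP//B3LYP-D3(BJ)/def2-SVP in the gas phase for the trimethylsilyl member, 16.7 kcal/mol, is higher than that for the nitro member, 13.1 kcal/mol. The blind forecast of 6.0 kcal/mol for the gap by which the nitro member would lie below the other, both barriers taken in electronic energy above the separated molecules at ωB97M-V/def2-TZVP//B3LYP-D3(BJ)/def2-SVP in the gas phase, came out 2.4 kcal/mol too large. Moving from the nitro member to the trimethylsilyl member in the calculation, the barrier in electronic energy above the separated molecules at ωB97M-V/def2-TZVP//B3LYP-D3(BJ)/def2-SVP in the gas phase of the trimethylsilyl member lies 3.6 kcal/mol above that of the nitro member. The barrier in electronic energy above the separated molecules at B3LYP-D3(BJ)/def2-SVP in the gas phase for the nitro member, 9.6 kcal/mol, is lower than that for the trimethylsilyl member, 12.9 kcal/mol.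

With two barriers on the board, we look inside each transition state. Bond orders are Wiberg bond orders in the IAO basis, at B3LYP-D3(BJ)/def2-SVP. In both members the reacting atoms form a ring of five atoms at the transition state. Our group sits on C8. We take up C5-C8, then N3-C9. The nitro member shows lengths of 2.25 Å for C5-C8 and 2.17 Å for N3-C9 at the transition state of the nitro member. The trimethylsilyl member has lengths of 2.26 Å for C5-C8 and 2.25 Å for N3-C9 at the transition state of the trimethylsilyl member.

How evenly do the two bonds come along in each member? N3-C9 and C5-C8 are about equally far along at the transition state of the nitro member, and at the transition state of the trimethylsilyl member, C5-C8 and N3-C9 are about equally far along. As for the place of the saddle point on the path, the transition state is early in both members. Setting the two members side by side, the two members are about the same in the C5-C8 distance, the mean share of their change in bond order that the two forming bonds have made and the synchronicity, all at the transition state.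

Where does the step end? Each member ends in its ring, and the reaction energy in electronic energy between the separate, relaxed molecules of the two sides at ωB97M-V/def2-TZVP//B3LYP-D3(BJ)/def2-SVP in the gas phase for the nitro member, -38.3 kcal/mol, and that for the trimethylsilyl member, -37.4 kcal/mol, are about the same.

That leaves N3-C9, the bond made at C9, one atom away from our group. N3-C9 at the transition state of the nitro member, 2.17 Å, is shorter than that bond at the transition state of the trimethylsilyl member, 2.25 Å. Does the N3-C9 distance at the transition state go along with the barrier here?

In this pair the lower barrier in electronic energy above the separated molecules at ωB97M-V/def2-TZVP//B3LYP-D3(BJ)/def2-SVP in the gas phase goes with the shorter N3-C9 distance at the transition state.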